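Question: for the step `N#Cc1ccc([N:2]=[N+:5]=[N-:1])cc1.COC[CH:9]=[CH2:7]>>COC[C@@H:9]1[N:1]=[N:5][N:2](c2ccc(C#N)cc2)[CH2:7]1`, how far along its path does the saddle point lie, and where does that place the step among the others of its class?

The bonds change in a ring of five reacting atoms at the saddle point: N2, N5 and N1 of the azide, and C9 and C7 of the alkene. The azide is `N#Cc1ccc(N=[N+]=[N-])cc1`, the alkene is `C=CCOC`, and the product is `COC[C@@H:9]1[N:1]=[N:5][N:2](c2ccc(C#N)cc2)[CH2:7]1`. As drawn, from left to right, this step is a 1,3-dipolar cycloaddition of an azide to an alkene.

Take the azide atom by atom. N2 is the inner nitrogen: it carries the aryl ring, a benzene ring with a cyano group para to that nitrogen, and it is double-bonded to N5. N5 is the central nitrogen and bears the formal plus charge. N1 is the terminal nitrogen, bears the formal minus charge and carries no substituent.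

The alkene brings C7 and C9. C7 is the methylene end, with two hydrogens beside its double bond to C9. C9 carries one hydrogen and the methoxymethyl group, so a methylene stands next to this reacting carbon, with the ether oxygen on that methylene.

Two bonds form. N2-C7 joins the aryl-bearing nitrogen to the methylene end, and N1-C9 joins the terminal nitrogen to the carbon with the side chain. N2-N5 drops to a single bond, and C7-C9 drops to a single bond. N5-N1 is drawn as a double bond on both sides of the arrow, and the formal charges of the azide are gone from the product as drawn.

The product holds a five-membered ring of three nitrogens and two carbons, running N1, N5, N2, C7, C9 and back to N1. In it N2 bears the aryl ring, C7 is a ring methylene, and C9 bears one hydrogen and the methoxymethyl group, with its configuration drawn as a single stereocentre. The cyano group and the methoxy group stand unchanged on both sides of the arrow.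

Energies are electronic, at B3LYP-D3(BJ)/def2-SVP in the gas phase, counted from the complex of the two partners; how far a bond has come means the share made of its change in Wiberg bond order between the path's two ends. This step's barrier is 19.0 kcal/mol and its reaction energy -24.5 kcal/mol. The saddle point has N2-C7 at 2.17 Å (bond order 0.32) and N1-C9 at 2.14 Å (bond order 0.35). On the mean the two forming bonds have come 34% of their way at the saddle point; the 434 steps of its class computed alike show a median of 35%, eight of ten between 26% and 39%: this step lies inside that span. Up to a reaction energy of -21.0 kcal/mol, their median, these steps make up the more downhill half, with saddle points at a median of 34%; the other half at 37%: in this class the bonds have come less far at the saddle points of the more downhill steps; this step is of the more downhill half. Its class beside two others computed alike, in the order of their median reaction energies; each gives that median and the median of how far the bonds have come at the saddle points: a retro-Diels-Alder loss of dinitrogen from the bicyclic adduct of an azine and an alkene, 196 steps: -35.2 kcal/mol, 39%; this step's class, 434 steps: -21.0 kcal/mol, 35%; a 1,3-dipolar cycloaddition of nitrous oxide to an alkene, 71 steps: +0.9 kcal/mol, 42%. Within 9 points of the median of this step's class: there lie eight of ten or more of its steps, and so much a next step of the class has to allow for; less far the more downhill that next step is. At the more reliable ωB97M-V/def2-TZVP the median reaction energy for the 1,3-dipolar cycloaddition of nitrous oxide to an alkene would be about -5 kcal/mol in place of +0.9 kcal/mol, so over half of the steps counted for it are downhill, not uphill.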